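Bonds to make and unmake in `[CH:4]#[N+:7][O-:3].CC[C:5]#[C:6]C(=O)OC>>CC[c:5]1[cH:4][n:7][o:3][c:6]1C(=O)OC`: C4-C5 and O3-C6 are new, while C4-N7 and C5-C6 start as triple bonds and end as ring bonds. As drawn, from left to right, this step is a 1,3-dipolar cycloaddition of a nitrile oxide to an alkyne.

Reading the partners one at a time. In `[CH:4]#[N+:7][O-:3]` the heavy atoms run in a chain: C4, then N7, then O3. C4 bears one hydrogen and has no other substituent, so its four bonds are the triple bond to N7 and the single one to that hydrogen. N7 carries the formal positive charge and O3 the formal negative charge. N7-O3 is drawn as a single bond, and O3 has no other neighbour.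

The other molecule, `CC[C:5]#[C:6]C(=O)OC`, is an internal alkyne, and C5 and C6 are its two triple-bonded carbons. C5 bears an ethyl group. C6 bears a methyl ester group, attached through the carbonyl carbon. Neither alkyne carbon has a hydrogen, and neither group has a bond on the list of changes.

Note the pairing, which the labels fix: the carbon end of the nitrile oxide, C4, bonds to the ethyl-bearing C5, and the oxygen end, O3, bonds to the ester-bearing C6. The two new bonds therefore join both ends of the three-atom chain to both ends of the alkyne. Both molecules end up whole in one product, with every atom kept.

What is new in `CC[c:5]1[cH:4][n:7][o:3][c:6]1C(=O)OC` is a five-membered ring of C4, N7, O3, C6 and C5, closed by C4-C5 and O3-C6. In that ring C4 keeps its hydrogen, C5 holds the ethyl group, C6 holds the ester, and the formal charges on N7 and O3 are gone.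

B3LYP-D3(BJ)/def2-SVP for energies, geometries and harmonic frequencies alike, ideal gases at 298.15 K and 1 atm each; in this class two molecules meet at the saddle point, and barriers count from the separated molecules. From electronic to Gibbs free energy a barrier adds three changes: zero-point energy, thermal enthalpy, and entropy times minus the temperature. 11.8 kcal/mol in electronic energy, 24.2 kcal/mol in free energy: a correction of +12.4 kcal/mol. By itself the entropy term is +12.1 kcal/mol: two molecules that moved freely are one unit at the saddle point, and that motion is now vibration. 118 reactions counted for the class: a median correction of +13.4 kcal/mol, four in five between +11.8 kcal/mol and +15.2 kcal/mol; here it lies inside that range. Among these reactions a correction of +13.4 kcal/mol brought the electronic barrier to the one in free energy, within a margin of 1.8 kcal/mol, in at least four cases in five. 11.8 kcal/mol plus 13.4 kcal/mol makes 25.2 kcal/mol; computed: 24.2 kcal/mol; the gap, 1.0 kcal/mol, lies inside the margin.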